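`COc1ccccc1[N+:5]([BH3-:8])=[CH2:4]>>COc1ccccc1[N:5]([BH2:8])[CH3:4]`

`COc1ccc([N+:5]([BH3-:8])=[CH2:4])cc1>>COc1ccc([N:5]([BH2:8])[CH3:4])cc1`

One class holds both reactions shown: taken from left to right as drawn, either one is a hydride shift from boron to carbon in the Lewis adduct of a borane and an imine.

The single change between the two members is the place of the methoxy group on the aryl ring bonded to N5: in the 2-methoxyphenyl member it stands ortho to N5, on the ring carbon next to the one that carries N5, and in the 4-methoxyphenyl member it stands para to N5. The left-hand side of each reaction is one molecule, in which N5 carries a positive formal charge and B8 a negative one. N5 is bonded there to the aryl ring and to B8, and by a double bond to C4. C4 is a methylene carbon, and B8 bears three hydrogens, one of them H8. The right-hand side is again one molecule, with no formal charges. The changes are the same in both members. The H8-C4 bond forms, which turns C4 into a methyl carbon, and the B8-H8 bond breaks, which leaves two hydrogens on B8. The C4-N5 bond drops to a single bond. On both sides of each reaction the aryl ring is bonded directly to N5, an atom whose bonds change. The methoxy group stands further off, on that ring, at the same place on the left-hand and the right-hand side of a member.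

A difference of 1.0 kcal/mol or less is too close to call; above that, the lower reaction energy is the more negative or less positive one; the structures of reactants and products were optimised once, at B3LYP-D3(BJ)/def2-SVP, and both levels use them; gas phase and electronic energy are common to the four reaction energies; one definition serves both members: right-hand side less left-hand side, taken between the reactant and the product, each at its lowest located minimum.

Taken at M06-2X/def2-TZVP, the reaction energy is -32.8 kcal/mol in the 2-methoxyphenyl member's case and -31.9 kcal/mol in the 4-methoxyphenyl member's; neither is named as the lower, since 0.9 kcal/mol is too close to call.

The reaction energies at ωB97M-V/def2-TZVP are -32.3 kcal/mol (the 2-methoxyphenyl member) and -31.0 kcal/mol (the 4-methoxyphenyl member): a difference of 1.3 kcal/mol, and the 2-methoxyphenyl member lies lower.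

On paper, the 4-methoxyphenyl member's reaction forwards and the 2-methoxyphenyl member's backwards add up to an exchange, whose energy is the 4-methoxyphenyl member's reaction energy less the 2-methoxyphenyl member's.

Between M06-2X/def2-TZVP and ωB97M-V/def2-TZVP the shifts in reaction energy are +0.5 kcal/mol for the 2-methoxyphenyl member, +0.9 kcal/mol for the 4-methoxyphenyl member; the difference reads +0.9 kcal/mol at M06-2X/def2-TZVP and +1.3 kcal/mol at ωB97M-V/def2-TZVP and so changes by 0.4 kcal/mol.

The count for this class covers 130 pairs built from 95 reactions: by size, reaction energies shift by 0.6 kcal/mol in the median and differences change by 0.2 kcal/mol; eight in ten differences change by no more than 0.4 kcal/mol; a lower member can be named at M06-2X/def2-TZVP in 90 pairs: at ωB97M-V/def2-TZVP the same member is lower in 83, the other in none, and the call is too close in 7; the pairs counted for the class include this pair.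

For a pair of the class that was not counted, carry the difference at M06-2X/def2-TZVP over unchanged; eight times out of ten the difference at ωB97M-V/def2-TZVP lies within 0.4 kcal/mol of that; of the 90 ranked pairs the ranking survives in 83; for a single reaction energy the median shift is 0.6 kcal/mol: at least twice a difference's 0.2 kcal/mol; whether either level is right in itself, these counts do not say.

Carried over unchanged, this pair's difference would be off by 0.4 kcal/mol, within the 0.4 kcal/mol allowed; at M06-2X/def2-TZVP no lower member can be named, while at ωB97M-V/def2-TZVP the 2-methoxyphenyl member lies lower.

How often such an estimate holds was counted on some computed cases of the class; for further cases it may hold less often.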